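The forecaster saw two drawn molecules, the product, the list of bonds that change, and the level and medium. It saw no energy, no length and no bond order. The reaction is `[H]/[N:2]=[C:5](O)/[N:1]=[N:4]/C.[NH3:8]>>C[N:4](/[N:1]=[C:5](/O)[NH2:2])[NH2:8]`, and partner A is `[NH3:8]`, which bears H8 and N8, and partner B is `[H]/[N:2]=[C:5](O)/[N:1]=[N:4]/C`, which bears N1, N2, N4 and C5.

What do the drawings alone say? N4-N8 forms and N2-H8 forms, while N8-H8 breaks. N4 carries a methyl group and C5 carries a hydroxy group. The atoms N8, H8, N2, C5, N1 and N4 close a ring of six atoms at the transition state.

How high would the barrier be? The forecaster reasoned that a ring of six atoms should keep the cost below that of a direct addition across one double bond. It thought that ammonia would be a weak nucleophile and that the azo nitrogen would be a reluctant electrophile. The forecaster argued that the hydroxy group and the methyl group should push the barrier up further.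

Where would the hydrogen sit? The forecaster expected a transfer between two nitrogens in such a ring to be close to its midpoint. It reasoned that the breaking bond should be the shorter of the two, since the hydrogen would start on ammonia.

How far along would the whole transition state lie? The forecaster assumed a reaction energy close to zero, and it concluded that the saddle point should lie midway between the two ends.

Now the calculated geometry, beginning with the hydrogen's new bond. The calculation gives an N2-H8 distance of 1.52 Å at the transition state, against an N2-H8 distance of 1.02 Å at the product end of the path. On this length, the blind forecast of 1.30 Å for N2-H8 at the transition state was 0.22 Å too short.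

The old bond to the hydrogen comes next. The calculation gives an N8-H8 distance of 1.13 Å, against an N8-H8 distance of 1.03 Å at the reactant end of the path. On this length, the blind forecast of 1.25 Å for N8-H8 at the transition state was 0.12 Å too long, which counts as a hit.

The nitrogen-nitrogen contact completes the ring. The calculation places an N4-N8 distance of 1.73 Å, against an N4-N8 distance of 1.43 Å at the product end of the path.

What does the climb cost? For what comes now, energies are given in electronic energy at ωB97M-V/def2-TZVP//B3LYP-D3(BJ)/def2-SVP in the gas phase, unless something else is named, and a barrier is counted from the separated molecules. According to the calculation, the barrier in electronic energy above the separated molecules in the gas phase, always with the saddle point and the minima on both sides as optimised at B3LYP-D3(BJ)/def2-SVP, comes to 13.9 kcal/mol at B3LYP-D3(BJ)/def2-SVP, 22.0 kcal/mol at M06-2X/def2-TZVP and 23.1 kcal/mol at ωB97M-V/def2-TZVP. On the barrier, the blind forecast of 30.0 kcal/mol for the barrier in electronic energy above the separated molecules at ωB97M-V/def2-TZVP//B3LYP-D3(BJ)/def2-SVP in the gas phase was 6.9 kcal/mol too high.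

What goes into that climb? The calculation finds that the electronic distortion energy of partner B at B3LYP-D3(BJ)/def2-SVP in the gas phase, 14.6 kcal/mol, is larger than that of partner A, 7.9 kcal/mol. Against these costs it sets an electronic interaction energy of -8.5 kcal/mol between the two distorted partners at the transition state at B3LYP-D3(BJ)/def2-SVP in the gas phase.

Which way do the electrons move? The calculation finds that the gap from the HOMO of partner A to the LUMO of partner B at B3LYP-D3(BJ)/def2-SVP, 4.8 eV, is smaller than the gap from the HOMO of partner B to the LUMO of partner A at B3LYP-D3(BJ)/def2-SVP, 8.1 eV. For the counting of electrons, bond orders are Wiberg bond orders in the IAO basis and charges are IAO charges, at B3LYP-D3(BJ)/def2-SVP. In the calculation, partner A has given up 0.37 e of charge at the transition state. On the ammonia nitrogen it finds N8 with a charge of -0.72 e at the reactant end of the path and N8 with a charge of -0.42 e at the transition state.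

How far has each bond come at the saddle point? In the calculation, N4-N8 has made 66% of its change in bond order, whereas N8-H8 has made 31% of its change in bond order and N2-H8 has made 29% of its change in bond order. As for the sequence, along the path N4-N8 changes before N8-H8, and along the path N8-H8 and N2-H8 change together. The calculation also gives a synchronicity of 0.72 at the transition state.

The average over the ring remains: the three forming and breaking bonds have made 42% of their change in bond order on average at the transition state. On the position of the saddle point, the blind forecast that the transition state would be central holds: the transition state is central.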